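Picture what the forecaster had on the desk: the two drawn structures, the bonds that change, and the question. It had no energy, no length and no charge from any calculation. You are in the same position for a moment, so look at `Oc1c[cH:2][nH:6][cH:9]1>>OC1=[C-:9][NH2+:6][CH:2]=C1`.

What do the drawings tell you? The reactant `Oc1c[cH:2][nH:6][cH:9]1` is a five-membered ring with a hydroxyl group, and C9 is joined directly to N6. H9 sits on C9. In the product `OC1=[C-:9][NH2+:6][CH:2]=C1` it sits on N6, which now carries two hydrogens and a formal positive charge, while C9 carries a formal negative charge. C9-H9 breaks and N6-H9 forms. The hydrogen moves between neighbours, so C9, N6 and H9 make a ring of three atoms at the transition state.

How did the forecast run from there? The forecaster reasoned that a hydrogen shift across a three-membered ring should be costly, because the bond from C9 to H9 would have to bend away from its natural direction before N6 could capture the hydrogen. It thought that the product would lie high in energy, since the ring would give up its cyclic stabilization and the charges would be separated. The forecaster expected the ring to spread the new negative charge and thereby to take something off the barrier, but the premise was mistaken: the product's lone pair on C9 lies in the ring plane, out of conjugation with the π system. From the high-lying product the forecaster concluded that the transition state should look like the product. H9 was expected to stand closer to N6 than to C9, with the old bond stretched and the new one moderately long.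

Now to the calculation, geometry to begin with. It starts from C9-H9 measuring 1.09 Å at the reactant end of the path and ends with N6-H9 measuring 1.03 Å at the product end of the path. Where is H9 in between? The saddle point shows lengths of 1.15 Å for N6-H9 and 1.45 Å for C9-H9 at the transition state, and it has a single imaginary frequency of 1279i cm-1.

How far have the bonds changed there? A word on terms: by bond order is meant the Wiberg bond order in the IAO basis, by charge the IAO charge, at B3LYP-D3(BJ)/def2-SVP. The calculation gives a bond order of 0.55 for N6-H9 at the transition state and a bond order of 0.31 for C9-H9. On average, the two forming and breaking bonds have made 65% of their change in bond order on average. The charges at that point are -0.41 e on C9 and 0.29 e on H9.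

Next the energies, and a convention before them: energies are given in electronic energy at M06-2X/def2-TZVP//B3LYP-D3(BJ)/def2-SVP in the gas phase, unless something else is named, and a barrier is counted from the minimum at the reactant end of the path. For the product side the calculation gives a reaction energy of 71.8 kcal/mol in electronic energy between the minima at the two ends of the path at M06-2X/def2-TZVP//B3LYP-D3(BJ)/def2-SVP in the gas phase. How high is the climb? The calculation gives a barrier of 83.8 kcal/mol in electronic energy above the minimum at the reactant end of the path at M06-2X/def2-TZVP//B3LYP-D3(BJ)/def2-SVP in the gas phase.

That leaves the guesses, one at a time. On the energy: the blind forecast of 66.0 kcal/mol for the barrier in electronic energy above the minimum at the reactant end of the path at M06-2X/def2-TZVP//B3LYP-D3(BJ)/def2-SVP in the gas phase came out 17.8 kcal/mol too low. On the look of the saddle point: the blind forecast that the transition state would be late holds: the transition state is late. On the new bond: the blind forecast of 1.27 Å for N6-H9 at the transition state came out 0.12 Å too long, which counts as a hit. On the old bond: the forecast of 1.42 Å for C9-H9 came out 0.03 Å too short, which counts as a hit.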